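In `[CH:8]#[N+:6][NH-:3].C[C:5](C)=[CH:4]C#N>>C[C:5]1(C)[CH:8]=[N:6][NH:3][C@@H:4]1C#N`, the terminal carbon C8 of the three-atom chain `[CH:8]#[N+:6][NH-:3]` carries one hydrogen and is triply bonded to N6, and N6 is singly bonded to N3, which carries the other hydrogen. As drawn, N6 bears a formal positive charge and N3 a formal negative charge, and C8 and N3 are the two ends of the chain. The other partner, `C[C:5](C)=[CH:4]C#N`, is an alkene with its double bond between C5 and C4. C5 carries two methyl groups and no hydrogen, and C4 carries one hydrogen and the cyano group. The chain thus has two different ends and the alkene two different carbons, so two ways of pairing them exist, and the reaction as drawn takes one of them. The new bond C8-C5 joins the carbon end of the chain to the carbon with the two methyl groups, and the new bond N3-C4 joins the nitrogen end to the carbon with the cyano group. Two bonds form in the same step, and at the saddle point the reacting atoms C8, N6, N3, C4 and C5 form a ring of five atoms. The product as drawn has a double bond between C8 and N6 and a single bond between N6 and N3, and N3 keeps its hydrogen. C5 now has four carbon neighbours, the two methyl carbons, C8 and C4. C4 has N3, C5, the cyano carbon and one hydrogen as neighbours and is the stereocentre drawn in the product. The formal charges of the chain are gone, and the product holds a five-membered ring of C5, C8, N6, N3 and C4. How high is the barrier of this step?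

Energies are electronic, at B3LYP-D3(BJ)/def2-SVP; the barrier is counted from the complex of the two partners; each number in a solvent rests on single points at the gas-phase geometries and is set against the gas phase; 0.5 kcal/mol or less counts as about the same. The calculation finds a barrier of 13.0 kcal/mol in the gas phase for this step. The conductor-like model lowers the barrier by 1.4 kcal/mol in acetonitrile and lowers it by 0.8 kcal/mol in toluene. The cyano group stays on C4 and both methyl groups stay on C5. SMD lowers the barrier by 1.3 kcal/mol in acetonitrile and lowers it by 0.3 kcal/mol in toluene: the second counts as about the same as in the gas phase. The conductor-like model and SMD lie within 0.5 kcal/mol of each other in the barrier, for each solvent. By charge is meant the IAO charge. The labelled atoms are C8, N6 and N3 of the chain and C5 and C4 of the alkene: at them C8-C5 and N3-C4 form, C8-N6 drops to a double bond and C5-C4 drops to a single bond. Signs aside, the labelled atoms bear 0.33 e less charge at the transition state than at the reactant end of the path. Take 100 steps computed alike whose labelled atoms bear over 0.10 e less charge, signs aside, at the transition state: acetonitrile in the conductor-like model lowers the barrier in 31 of them, leaves it about the same in 37 and raises it in 32; this step is among the 31 with the lower barrier; in SMD acetonitrile lowers this step's barrier.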